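`CS[c:1]1o[cH:2][cH:4][cH:8]1.C1CC1[CH:9]=[O:7]>>CS[C@@:1]12O[C@@H:2]([CH:4]=[CH:8]1)[O:7][C@H:9]2C1CC1`

`CO[c:1]1o[cH:2][cH:4][cH:8]1.C1CC1[CH:9]=[O:7]>>CO[C@@:1]12O[C@@H:2]([CH:4]=[CH:8]1)[O:7][C@H:9]2C1CC1`

Each of the two reactions drawn here, read from left to right, is a hetero-Diels-Alder reaction of a diene with a heterodienophile.

The partner is the same in the methylthio member and the methoxy member: cyclopropanecarbaldehyde, an aldehyde whose carbonyl carbon C9 carries a cyclopropyl ring and a hydrogen and is double-bonded to O7. The diene of each member is a furan, a five-membered ring in which the ring oxygen joins C1 and C2, with C2 bonded to C4, C4 to C8 and C8 to C1. In each member, two bonds form, C1-C9 and C2-O7, and no bond breaks. C9-O7 drops to a single bond. C1-C8 and C4-C2 each drop to a single bond, and C8-C4 rises to a double bond. The one group that is changed sits on C1: a methylthio group, attached through sulfur, in the methylthio member, and a methoxy group, attached through oxygen, in the methoxy member. C1 is a reacting atom, and the changed group stands directly on the atom that gains the bond to C9. Each product is bridged: C1, C8, C4, C2, O7 and C9 make a six-membered ring, and the former furan oxygen links C1 and C2. C1 keeps the changed group, C9 the cyclopropyl ring, and C2 carries a hydrogen and two oxygens.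

Both members' barriers are counted from the separated molecules; a gap is called only where it is larger than 1.0 kcal/mol; the geometries come from B3LYP-D3(BJ)/def2-SVP for both kinds of energy, the harmonic frequencies from the same level; the numbers compared are barriers at B3LYP-D3(BJ)/def2-SVP in the gas phase; a free energy here means 298.15 K and an ideal gas at 1 atm for every molecule; two freely moving molecules have become one body at the saddle point, which trades translation and rotation for vibration, and the free energy counts this trade where the electronic energy does not. In electronic energy the calculation gives 26.8 kcal/mol for the methylthio member and 26.8 kcal/mol for the methoxy member; no gap shows to the tenth: too close to call. For the methylthio member the barrier in free energy is 42.2 kcal/mol, for the methoxy member it is 40.7 kcal/mol; the gap is 1.5 kcal/mol, and the lower barrier is the methoxy member's. Between electronic energy and free energy the two barriers move by +15.4 kcal/mol (the methylthio member) and +13.9 kcal/mol (the methoxy member); the gap, the methoxy member's barrier less the methylthio member's, goes from 0.0 kcal/mol to -1.5 kcal/mol: a move of 1.5 kcal/mol. With 509 pairs of 516 reactions of this class counted, the sizes of the moves have these medians: 15.2 kcal/mol for a barrier, 0.4 kcal/mol for a gap; for eight of ten gaps the move is 0.7 kcal/mol or less; where the gap is called in electronic energy, in 357 pairs, the order holds in free energy in 325, turns in none and is too close to call in 32; this pair is one of those counted. With a further pair of the class in view, the gap in free energy is estimated as the gap in electronic energy, plus or minus 0.7 kcal/mol in eight cases of ten; a barrier by itself moves by 15.2 kcal/mol in the median, at least twice as far as a gap (0.4 kcal/mol); these numbers are on the change of the kind of energy alone, not on how true the harmonic treatment is. The gap of this pair moves by 1.5 kcal/mol, which lies beyond the 0.7 kcal/mol of eight in ten; the order of the two is too close to call in electronic energy and called in free energy, with the methoxy member the lower.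

How often such an estimate holds was counted on some computed cases of the class; for further cases it may hold less often.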